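`O=[C:7]1[CH:5]=[C:4](Oc2ccccc2)[C@H:8]1F`

The bonds to account for are C7-C8, C7-C5, C4-C8 and C5-C4, in the reaction `O=[C:7]1[CH:5]=[C:4](Oc2ccccc2)[C@H:8]1F>>O=[C:7]=[CH:5]/[C:4](Oc1ccccc1)=[CH:8]/F`. The step drawn here, read from left to right, is an electrocyclic ring opening of a cyclobutenone to a vinylketene.

What is the reactant? It is a four-membered carbon ring whose atoms run C7, C5, C4, C8 and back to C7. C7 is the ketone carbon and carries the exocyclic oxygen by a double bond. C5 carries one hydrogen and is joined to C4 by the one carbon-carbon double bond of the ring. C4 carries the phenoxy group through its oxygen. C8 is the saturated ring carbon, a stereocentre bearing one hydrogen and the fluorine atom, and it is bonded to both C4 and C7.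

Which bonds change, and how? One bond breaks: C7-C8, the ring bond between the ketone carbon and the fluorine-bearing carbon. No bond forms between atoms that were apart. The other three changes are changes of order among atoms already joined. C7-C5 rises to a double bond. C4-C8 rises to a double bond. C5-C4 drops to a single bond.

What stays in place? The phenoxy group stands on C4 on both sides of the arrow, and the fluorine atom stands on C8 on both sides.

What is new in the product? The product `O=[C:7]=[CH:5]/[C:4](=[CH:8]/F)Oc1ccccc1` is an open chain. It holds a ketene unit, with the oxygen, C7 and C5 in a cumulated row, and a new alkene, C4-C8. C8 has lost its stereocentre, and as drawn the fluorine atom stands across that double bond from C5, on the side of the phenoxy group.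

Counted from the reactant at its lowest located minimum: electronic energies, gas phase, geometries from B3LYP-D3(BJ)/def2-SVP throughout. From B3LYP/def2-SVP to B3LYP-D3(BJ)/def2-SVP this step's barrier goes from 23.2 kcal/mol to 22.6 kcal/mol: by -0.6 kcal/mol. Of its class 578 steps are computed alike: for them that move has a median of -0.5 kcal/mol, and eight of ten lie between -1.3 kcal/mol and +0.1 kcal/mol: this step lies inside that span. A small median move, -0.5 kcal/mol: on a next step of this class computed alike allow for 0.8 kcal/mol around the barrier at B3LYP/def2-SVP with the median added: so near the sum came to the barrier at B3LYP-D3(BJ)/def2-SVP in eight of ten or more of these steps. Tried on this step: 22.7 kcal/mol expected, 22.6 kcal/mol found at B3LYP-D3(BJ)/def2-SVP: off by 0.1 kcal/mol, inside the allowance.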